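Start with me at the reactant end of the path, where you have two partners on the board and every bond stands as drawn on the left. Here is the whole step, with labels on the reacting atoms: `[Cl:5][C:8][Cl:9].C[Si](C)(C)C[C:2]#[C:3]C(F)(F)F>>C[Si](C)(C)C[C:2]1=[C:3](C(F)(F)F)[C@@:8]1([Cl:5])[Cl:9]`.

Take the left side, partner by partner. The small partner is `[Cl:5][C:8][Cl:9]`: its carbon, C8, is bonded to two atoms only, Cl5 and Cl9. The long partner is `C[Si](C)(C)C[C:2]#[C:3]C(F)(F)F`: C2 and C3 are joined by a triple bond. C2 carries a methylene group, and that methylene group leads on to a silicon atom with three methyl groups. C3 carries the trifluoromethyl group. Keep track of which end is which: the labels do the work from here on.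

As drawn, from left to right, this step is an addition of a singlet carbene to an alkyne (a cyclopropene forms).

Now the right side. The molecule there, `C[Si](C)(C)C[C:2]1=[C:3](C(F)(F)F)[C:8]1([Cl:5])[Cl:9]`, holds a three-membered ring. Its ring atoms are C2, C3 and C8, so C8 ends up bonded to both ends of the old triple bond. Two bonds form, C8-C2 and C8-C3, and those are the two to watch. C2-C3 is drawn triple on the left and double on the right. Cl5 and Cl9 stay on C8 in the drawing, and the methylene group and the trifluoromethyl group stay on C2 and C3. Nothing drawn breaks.

Two conventions for the walk along the path, then we go. Energies are given in electronic energy at B3LYP-D3(BJ)/def2-SVP in the gas phase, unless something else is named, and a barrier is counted from the complex of the two partners. And the bond orders are of Wiberg's kind, in the IAO basis and the charges are IAO charges.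

Put your eye on C8 and on the two atoms it has to reach, C2 and C3. At 3% of the stretch of the path in which the bonds change the electronic energy at B3LYP-D3(BJ)/def2-SVP in the gas phase is 2.1 kcal/mol above the complex of the two partners, with C8-C2 at 2.58 Å (bond order 0.07), C8-C3 at 2.83 Å (0.08).

Stay with C8 and turn to the top of the path. Where does the transition state lie? The transition state comes at 30% of the stretch of the path in which the bonds change. How high does it stand? The calculation finds a barrier of 4.4 kcal/mol in electronic energy above the complex of the two partners at B3LYP-D3(BJ)/def2-SVP in the gas phase. Right beside it stands a barrier of 9.3 kcal/mol in electronic energy above the complex of the two partners at ωB97M-V/def2-TZVP//B3LYP-D3(BJ)/def2-SVP in the gas phase. How far have the bond changes come there? Judged by how far the bond changes have come at the transition state, 26% on average (under 40% early, over 60% late), the transition state is early; the per cent of the stretch says where it lies on the way, which is another measure. Along the path the bonds change in one stage.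

Where do C8-C2 and C8-C3 stand further along the stretch? At 50% of the stretch of the path in which the bonds change the electronic energy at B3LYP-D3(BJ)/def2-SVP in the gas phase is 2.4 kcal/mol below the complex of the two partners, with C8-C2 at 1.76 Å (bond order 0.69), C8-C3 at 2.37 Å (0.52). Note that the point at 50% of that stretch is not the path's end: its energy stands 65.8 kcal/mol above the minimum at the product end of the path. The step as a whole comes with a reaction energy in electronic energy between the minima at the two ends of the path at B3LYP-D3(BJ)/def2-SVP in the gas phase that comes to -68.2 kcal/mol.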